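Start with what you can read off the drawing, `CC(=O)[C:3](=[O:4])[C:7](C)([OH:8])[CH3:5]>>CC(=O)[C:3]([OH:4])([CH3:5])[C:7](C)=[O:8]`: the ketone carbon C3 carries an acetyl group and is bonded to C7, and C7 carries two methyl groups and the hydroxyl oxygen O8. What changes in this step is this: a carbon-carbon bond forms, a hydrogen-oxygen bond forms, a carbon-carbon bond breaks, a hydrogen-oxygen bond breaks, a carbon-oxygen single bond becomes a double bond and a carbon-oxygen double bond becomes a single bond; the class of this step holds steps that start from one molecule, taken from two public data sets and computed anew, that share one pattern of such changes with it. Of a structure only the changing bonds, and which of them have an atom in common, decide on membership; 10 non-hydrogen atoms is the largest member's size.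

What is the reactant? It is a diketone with its two ketone groups on neighbouring carbons, and the hydroxyl group on C7 makes it a tertiary alcohol as well. Which atoms change partners? You need to watch the methyl carbon C5 and the hydrogen H8. C7-C5 breaks and C5-C3 forms, which carries that methyl group from C7 to C3. In the same step O8-H8 breaks and O4-H8 forms, which carries H8 from the hydroxyl oxygen to the ketone oxygen O4. C7-O8 rises to a double bond, and C3-O4 drops to a single bond. At the saddle point the reacting atoms form a ring of six atoms: C3, O4, H8, O8, C7 and C5. And what is new in the product? C3 now bears a methyl group, a hydroxyl group and two acetyl groups, the second of them built from C7, its remaining methyl group and O8.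

Counted from the minimum at the reactant end of the path: electronic energies, gas phase, geometries from B3LYP-D3(BJ)/def2-SVP throughout. This step's barrier is 39.3 kcal/mol at B3LYP/def2-SVP and 39.0 kcal/mol at B3LYP-D3(BJ)/def2-SVP: it moves by -0.3 kcal/mol. Its class, 178 steps computed alike, has a median of -0.9 kcal/mol for that change, with eight of ten from -1.9 kcal/mol to 0.0 kcal/mol: this step lies inside that span. A median move of -0.9 kcal/mol is less than the scatter around it: the allowance counts for more than the median; the barrier at B3LYP-D3(BJ)/def2-SVP of a next step computed alike is estimated by its barrier at B3LYP/def2-SVP with the class's median added, give or take 1.0 kcal/mol: eight of ten or more of the counted steps lay inside. Two distances for this step: 0.3 kcal/mol between its barriers at B3LYP/def2-SVP and at B3LYP-D3(BJ)/def2-SVP as they stand, 0.6 kcal/mol once the median is added (38.4 kcal/mol): the latter is within the allowance; here the barrier at B3LYP/def2-SVP taken as it is lies nearer than the sum. The 178 steps counted include this step.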